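Question: for the union of `C=[C-:6][NH+:9]=[CH2:3]` with `C[C@@H:2]1N[CH2:5]1` to give `C=[C:6]1[NH:9][CH2:3][CH2:5]N[CH:2]1C`, what does a forecast made from the structures alone say about the transition state and the barrier, and what does the calculation give?

The forecaster thought at once of a ring expansion driven by a carbanion. It reasoned that C6, which is drawn with the negative charge, would act as the nucleophile. It reasoned likewise that C3 would be the electrophilic end of the same reactant. The forecaster pictured C6 attacking C2 from the side opposite C5, in the manner of a substitution. C2 was thought to be the better target because its methyl group and the ring nitrogen should stabilise positive character there. The forecaster argued that electron density pushed onto C5 would then make that carbon a nucleophile toward C3. From this it expected the contact of C2 with C6 to be the tighter of the two new ones at the saddle point, and it expected the contact of C5 with C3 to be only beginning.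

On the barrier, the forecaster reasoned that a carbanion attacking a three-membered ring should help. It also thought that cleaving a carbon-carbon bond of that ring would cost much, since C5 could spread the arriving charge poorly. The forecaster concluded that the barrier could not be small. On the look of the saddle point, the forecaster judged that one bond would be well formed and the other just beginning, so it expected a central transition state.

Now the structures as drawn. In the reactants, C2 and C5 are the two carbons of a three-membered ring whose third member is a nitrogen, and C2 bears a methyl group. In the other reactant, C6 is bonded to N9, N9 to C3, and C6 also carries a terminal methylene group. In the product, C2-C6 forms, C5-C3 forms, and C2-C5 breaks. The result is one six-membered ring that contains both nitrogens. The reacting atoms C2, C6, N9, C3 and C5 make up a ring of five atoms at the transition state.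

The geometry comes next. The calculation gives C2-C6 at 2.15 Å and C5-C3 at 2.61 Å and C2-C5 at 1.87 Å at the transition state. For the electronic side a convention is needed: bond orders are Wiberg bond orders in the IAO basis and charges are IAO charges, at B3LYP-D3(BJ)/def2-SVP on the data set's geometries. In these terms the calculation gives C2-C6 with a bond order of 0.38 at the transition state, C5-C3 with a bond order of 0.29 and C2-C5 with a bond order of 0.57. For the fourth bond the calculation gives C3-N9 with a bond order of 1.28. On how much of its change each bond has made: C2-C6 stands at 39% of its change in bond order, C5-C3 stands at 29% of its change in bond order, and C2-C5 stands at 42% of its change in bond order. On the breaking bond and its partner at C2: C2-C5 and C2-C6 are about equally far along at the transition state. Averaged, the three forming and breaking bonds have made 37% of their change in bond order on average at the transition state, and the calculation gives a synchronicity of 0.90 at the transition state. The charges at the four carbons answer the question of polarity: the calculation gives C6 with a charge of 0.01 e at the transition state and C2 with a charge of 0.00 e. At the other two carbons it gives C5 with a charge of -0.20 e and C3 with a charge of -0.32 e.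

With the geometry in hand, the question of height can be asked, and here what follows is electronic energy at B3LYP-D3/TZVP in the gas phase wherever nothing else is named, with each barrier counted from the separate reactants, each as the data set optimised it on its own. The energies are the RGD1 data set's own, at B3LYP-D3/TZVP; the set assigned the saddle point to this reaction with a trained classifier and reports no path followed from it at a DFT level; bond orders and charges are ours, at B3LYP-D3(BJ)/def2-SVP on the data set's geometries. For the forward direction the calculation gives a 41.4 kcal/mol barrier in electronic energy at B3LYP-D3/TZVP in the gas phase (above the separate reactants, each as the data set optimised it on its own). For the balance of the two sides it gives a reaction energy in electronic energy at B3LYP-D3/TZVP in the gas phase (between the molecules of the two sides, each as the data set optimised it on its own) that comes to -92.9 kcal/mol. For the way back it gives a reverse barrier in electronic energy at B3LYP-D3/TZVP in the gas phase (above the product as the data set optimised it on its own) that comes to 134.3 kcal/mol.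

The verdicts follow, item by item. On the new bond at C2: the blind forecast of 2.20 Å for C2-C6 at the transition state is 0.05 Å longer than the calculated value and counts as a hit. On the new bond at C5: the forecast of 2.60 Å for C5-C3 is 0.01 Å shorter than the calculated value and counts as a hit. On the character of the saddle point: the blind forecast that the transition state would be central does not hold: this is an early transition state. On the height: the blind forecast of 28.0 kcal/mol for the barrier in electronic energy at B3LYP-D3/TZVP in the gas phase (above the separate reactants, each as the data set optimised it on its own) lies 13.4 kcal/mol under the calculated value.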